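In `c1n[cH:2][n:5][n:8][cH:7]1.C[C:6]#[C:4]Br>>C[c:6]1[cH:2]nc[cH:7][c:4]1Br.[N:8]#[N:5]`, the bonds C7-C4 and C2-C6 have to be made and the bonds C7-N8 and N5-C2 have to be broken. As drawn, from left to right, this step is a Diels-Alder reaction of a triazine or pyridazine with an alkyne in which dinitrogen leaves in the same kinetic step. From the saddle point the path followed at this level leads down to the aromatic ring and dinitrogen and passes the bicyclic adduct's geometry without stopping at a minimum. The six-membered ring of `c1[cH:7][n:8][n:5][cH:2]n1` contains three nitrogen atoms: N5 and N8 are bonded to each other, and the third nitrogen, which carries no label, is bonded to C2. C2 therefore lies between two nitrogen atoms, while C7 lies between N8 and an unlabelled ring carbon. C2 and C7 each bear one hydrogen. The other reactant, `C[C:6]#[C:4]Br`, is an alkyne whose triple bond joins C4 and C6; C4 bears a bromine atom and C6 a methyl group. The product `C[c:6]1[cH:2]nc[cH:7][c:4]1Br` is a pyridine in which C4 and C6 stand in the ring positions of N8 and N5, with C4 as the neighbour of C7 and C6 as the neighbour of C2. N8 and N5 leave the ring as `N#N`, a molecule of dinitrogen with a triple bond between its two atoms. Every barrier here is an electronic energy at B3LYP-D3(BJ)/def2-SVP; as its zero a barrier has the separated molecules; the structures are the gas-phase ones throughout, and a solvent model is laid on them in single-point calculations. For this step a barrier of 21.9 kcal/mol in a conductor-like polarizable continuum model of acetonitrile stands beside one of 23.1 kcal/mol in the SMD (solvation model based on density) continuum model of acetonitrile: the change of model shifts the barrier by +1.2 kcal/mol. Across the 208 steps counted in this class, the shift of the barrier has +0.9 kcal/mol as its median and +0.4 kcal/mol to +1.4 kcal/mol as the span of eight in ten; this step, itself counted, lies within that span. For a further step that belongs to this class, its barrier in the conductor-like model of acetonitrile plus 0.9 kcal/mol stands for the one in the SMD model of acetonitrile, in most cases within 0.5 kcal/mol (so far does the span reach from its median); the margin tells how well the one model's barrier can stand in for the other's, nothing on either model's accuracy; the margin of this class is larger than half of its median shift (0.5 kcal/mol against 0.9 kcal/mol): in eight of ten counted steps the barrier shifts the same way, by +0.4 kcal/mol at one end and +1.4 kcal/mol at the other. Worked through for this step, 21.9 kcal/mol plus 0.9 kcal/mol equals 22.8 kcal/mol; the barrier computed in the SMD model of acetonitrile is 23.1 kcal/mol; the two lie 0.3 kcal/mol apart, inside the margin; without the 0.9 kcal/mol of the rule the gap is 1.2 kcal/mol.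

How often such an estimate holds was counted on some computed cases of the class; for further cases it may hold less often.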